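`CC(=O)c1cc[n:8]cc1.C[S+:1](C)[CH3:5]`

S1 in `C[S+:1](C)[CH3:5]` carries three methyl groups, C5 among them, and the formal positive charge. Beside it stands `CC(=O)c1cc[n:8]cc1`. Its six-membered ring holds one nitrogen, and an acetyl group stands on the ring carbon opposite that nitrogen. The nitrogen is N8: two ring carbons flank it, and it bears no formal charge.

What changes when these two meet? The reaction as drawn is `CC(=O)c1cc[n:8]cc1.C[S+:1](C)[CH3:5]>>CC(=O)c1cc[n+:8]([CH3:5])cc1.C[S:1]C`. The step drawn here, read from left to right, is a bimolecular transfer of an alkyl group from an onium salt to an azine. N8-C5 forms and C5-S1 breaks in the same step. On the right, N8 carries C5 and the formal positive charge, and S1 is neutral with its two other methyl groups.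

What should the climb and the end point be, judged from the structures alone? The forecaster reasoned that the acetyl group would draw electron density out of the ring. That should lower the energy of the lone pair on N8 and make it a weaker nucleophile, and the barrier should rise somewhat. The forecaster judged the neutral sulfide a good leaving group. It reasoned that sulfur would comfortably accept the electron pair. Methyl was thought to be the ideal substrate for such a displacement. The forecaster argued that the new carbon-nitrogen bond should be stronger than the carbon-sulfur bond of the sulfonium cation. It assumed that the ring nitrogen would accommodate the positive charge well. The step should therefore release energy, though less than for a ring without the acetyl group.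

How high is the climb to the saddle point? Barriers are counted from the complex of the two partners; unless something else is named they are given in electronic energy, in a conductor-like polarizable continuum model of acetonitrile, at ωB97M-V/def2-TZVP//B3LYP-D3(BJ)/ma-def2-SVP (with p functions on hydrogen); the geometries were optimised in that medium too. For the transfer of C5 between S1 and N8, the calculation finds a barrier in electronic energy above the complex of the two partners at ωB97M-V/def2-TZVP//B3LYP-D3(BJ)/ma-def2-SVP (with p functions on hydrogen) in a conductor-like polarizable continuum model of acetonitrile that comes to 27.9 kcal/mol. On the height of this climb, the blind forecast of 20.0 kcal/mol for the barrier in electronic energy above the complex of the two partners at ωB97M-V/def2-TZVP//B3LYP-D3(BJ)/ma-def2-SVP (with p functions on hydrogen) in a conductor-like polarizable continuum model of acetonitrile lies 7.9 kcal/mol under the calculated value.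

How far does the number depend on the level of theory? The barrier in electronic energy above the complex of the two partners in a conductor-like polarizable continuum model of acetonitrile, always with the saddle point and the minima on both sides as optimised at B3LYP-D3(BJ)/ma-def2-SVP (with p functions on hydrogen), comes to 21.8 kcal/mol at B3LYP-D3(BJ)/ma-def2-SVP (with p functions on hydrogen), 23.5 kcal/mol at B3LYP-D3(BJ)/def2-TZVP, 25.9 kcal/mol at PBE0-D3(BJ)/def2-TZVP, 28.2 kcal/mol at ωB97X-D/def2-TZVP and 27.9 kcal/mol at ωB97M-V/def2-TZVP.

And how far does it depend on the medium? Going from the gas phase to a conductor-like polarizable continuum model of dichloromethane at B3LYP-D3(BJ)/ma-def2-SVP (with p functions on hydrogen), both on the geometries optimised in a conductor-like polarizable continuum model of acetonitrile, in electronic energy, raises the barrier, counted from the complex of the two partners, by 2.7 kcal/mol. Next, going from the gas phase to a conductor-like polarizable continuum model of acetonitrile at B3LYP-D3(BJ)/ma-def2-SVP (with p functions on hydrogen), both on the geometries optimised in a conductor-like polarizable continuum model of acetonitrile, in electronic energy, raises the barrier, counted from the complex of the two partners, by 2.9 kcal/mol. Lastly, going from the gas phase to a conductor-like polarizable continuum model of water at B3LYP-D3(BJ)/ma-def2-SVP (with p functions on hydrogen), both on the geometries optimised in a conductor-like polarizable continuum model of acetonitrile, in electronic energy, raises the barrier, counted from the complex of the two partners, by 2.9 kcal/mol.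

Where does the step lead? The path closes with a reaction energy of -8.8 kcal/mol in electronic energy between the minima at the two ends of the path at B3LYP-D3(BJ)/ma-def2-SVP (with p functions on hydrogen) in a conductor-like polarizable continuum model of acetonitrile. The calculation also gives a reaction energy of -4.4 kcal/mol in electronic energy between the minima at the two ends of the path at ωB97M-V/def2-TZVP//B3LYP-D3(BJ)/ma-def2-SVP (with p functions on hydrogen) in a conductor-like polarizable continuum model of acetonitrile. The blind forecast of -10.0 kcal/mol for the reaction energy in electronic energy between the minima at the two ends of the path at ωB97M-V/def2-TZVP//B3LYP-D3(BJ)/ma-def2-SVP (with p functions on hydrogen) in a conductor-like polarizable continuum model of acetonitrile lies 5.6 kcal/mol under the calculated value.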